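One reactant, `C[C:7]1=[N+:8]([O-:6])CCC1`, is a five-membered ring in which C7 carries a methyl group and stands double-bonded to N8. N8 bears a formal positive charge and holds O6, which bears a formal negative charge. The other reactant, `[CH2:4]=[C:3](C)OC`, is an alkene: C3 carries a methoxy group and a methyl group, and C4 is a plain methylene end. The step as drawn is `C[C:7]1=[N+:8]([O-:6])CCC1.CO[C:3](C)=[CH2:4]>>CO[C@:3]1(C)[O:6][N:8]2CCC[C@:7]2(C)[CH2:4]1`.

Reading across the arrow, C7-C4 forms and O6-C3 forms. C7-N8 drops to a single bond, and C4-C3 drops to a single bond. The product holds two five-membered rings that share C7-N8. The methyl group stays on C7, and C3 keeps both its methoxy group and its methyl group.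

The step drawn here, read from left to right, is a 1,3-dipolar cycloaddition of a nitrone to an alkene.

The transition state here has the exo shape. It and the minima on both sides were optimised at B3LYP-D3(BJ)/def2-SVP in the gas phase, and every other level is a single point on those geometries. How high is the barrier to this saddle point? How far does that number differ from one level to the next? And how far does the reaction energy differ?

Unless something else is named, an energy here is an electronic energy at B3LYP-D3(BJ)/def2-SVP in the gas phase and a barrier is counted from the separated molecules.

The shifts come at the start, beginning with the same functional in another basis set: from B3LYP-D3(BJ)/def2-SVP to B3LYP-D3(BJ)/def2-TZVP//B3LYP-D3(BJ)/def2-SVP the barrier, counted from the separated molecules, rises by 6.6 kcal/mol; both barriers are in electronic energy in the gas phase. A second functional comes with two basis sets, and each has its own shift. For the one, from B3LYP-D3(BJ)/def2-SVP to M06-2X/6-31G(d)//B3LYP-D3(BJ)/def2-SVP the barrier, counted from the separated molecules, rises by 1.6 kcal/mol; both barriers are in electronic energy in the gas phase. For the other, from B3LYP-D3(BJ)/def2-SVP to M06-2X/6-311+G(d,p)//B3LYP-D3(BJ)/def2-SVP the barrier, counted from the separated molecules, rises by 4.5 kcal/mol; both barriers are in electronic energy in the gas phase. Two other functionals remain, each with one basis set. With the one, from B3LYP-D3(BJ)/def2-SVP to PBE0-D3(BJ)/def2-TZVP//B3LYP-D3(BJ)/def2-SVP the barrier, counted from the separated molecules, rises by 5.3 kcal/mol; both barriers are in electronic energy in the gas phase. With the other, from B3LYP-D3(BJ)/def2-SVP to ωB97X-D/def2-SVP//B3LYP-D3(BJ)/def2-SVP the barrier, counted from the separated molecules, rises by 2.1 kcal/mol; both barriers are in electronic energy in the gas phase.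

Now the barriers themselves, in the same order of levels. The reference is a barrier of 10.1 kcal/mol in electronic energy above the separated molecules at B3LYP-D3(BJ)/def2-SVP in the gas phase. Next comes a barrier of 16.7 kcal/mol in electronic energy above the separated molecules at B3LYP-D3(BJ)/def2-TZVP//B3LYP-D3(BJ)/def2-SVP in the gas phase. The second functional then brings a barrier of 11.7 kcal/mol in electronic energy above the separated molecules at M06-2X/6-31G(d)//B3LYP-D3(BJ)/def2-SVP in the gas phase. With its other basis set there stands a barrier of 14.6 kcal/mol in electronic energy above the separated molecules at M06-2X/6-311+G(d,p)//B3LYP-D3(BJ)/def2-SVP in the gas phase. The calculation goes on to a barrier of 15.4 kcal/mol in electronic energy above the separated molecules at PBE0-D3(BJ)/def2-TZVP//B3LYP-D3(BJ)/def2-SVP in the gas phase. The series closes with a barrier of 12.2 kcal/mol in electronic energy above the separated molecules at ωB97X-D/def2-SVP//B3LYP-D3(BJ)/def2-SVP in the gas phase.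

The reaction energies remain, taken in the same order. The reference here is a reaction energy of -27.6 kcal/mol in electronic energy between the separate, relaxed molecules of the two sides at B3LYP-D3(BJ)/def2-SVP in the gas phase. Next comes a reaction energy of -19.4 kcal/mol in electronic energy between the separate, relaxed molecules of the two sides at B3LYP-D3(BJ)/def2-TZVP//B3LYP-D3(BJ)/def2-SVP in the gas phase. The second functional then brings a reaction energy of -39.2 kcal/mol in electronic energy between the separate, relaxed molecules of the two sides at M06-2X/6-31G(d)//B3LYP-D3(BJ)/def2-SVP in the gas phase. With its other basis set there stands a reaction energy of -33.1 kcal/mol in electronic energy between the separate, relaxed molecules of the two sides at M06-2X/6-311+G(d,p)//B3LYP-D3(BJ)/def2-SVP in the gas phase. The calculation goes on to a reaction energy of -27.3 kcal/mol in electronic energy between the separate, relaxed molecules of the two sides at PBE0-D3(BJ)/def2-TZVP//B3LYP-D3(BJ)/def2-SVP in the gas phase. The series closes with a reaction energy of -34.8 kcal/mol in electronic energy between the separate, relaxed molecules of the two sides at ωB97X-D/def2-SVP//B3LYP-D3(BJ)/def2-SVP in the gas phase. Endo and exo go by the alkene's methyl group here, and not by its ether group.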